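Take the drawing before anything is claimed: `[nH:6]1c2c(c(n(NS(C)(=O)=O)[c:4]1=[O:2])=O)cc(cc2)Cl.C[OH:9]>>S(=O)(C)(Nn1c(c2cc(ccc2[n:6][c:4]1[OH:2])Cl)=O)=O.C[OH:9]`. In the substrate N6 carries H6 and is bonded to C4 and to a carbon of the fused benzene ring, the ring that also bears the chlorine. C4 carries the carbonyl oxygen O2, and its other ring neighbour is the nitrogen bearing the methanesulfonamide group. In the methanol O9 holds H9 and a methyl group. In the product O2 holds the former H9, N6 has no hydrogen, and O9 holds the former H6. What happens here is a proton shift from a nitrogen to the oxygen of the carbonyl group beside it, with methanol carrying the proton. So O2-H9 and H6-O9 form, and N6-H6 and H9-O9 break.

What has to be known here? Do both hydrogens stand between their two neighbours in one structure, or does one of them stay on its old atom at the transition state? Only lengths can say. Begin with H6. The reactant side has N6-H6 of length 1.02 Å at the path's reactant end, and the saddle point has N6-H6 of length 1.45 Å at the saddle. Now H9 on its oxygen. The reactant side has H9-O9 at 0.97 Å at the start of the path, and the saddle point has H9-O9 of length 1.12 Å at the transition state. And the two new bonds: which is the shorter at the saddle point? H6-O9 at the transition state, 1.10 Å, is shorter than O2-H9, 1.33 Å.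

A length to nitrogen and a length to oxygen are different yardsticks, and a sceptic asks for a second measure. The Wiberg bond orders are those of GFN2-xTB. Around H6 the saddle point has a bond order of 0.25 for N6-H6 in the transition state and a bond order of 0.60 for H6-O9. Around H9 it has a bond order of 0.54 for H9-O9 and a bond order of 0.29 for O2-H9. What of C4, which gains and gives up no hydrogen, but sits between the two atoms that do? Its two bonds at the saddle point show a bond order of 1.36 for C4-N6 and a bond order of 1.36 for C4-O2.

That leaves the cost of this structure, and the balance of the whole step. The zero is the two partners' complex, with gas-phase free energy (Grimme's treatment of low modes, 298 K, 1 atm). Both geometries and energies rest on OrbMol v2 (a neural network potential). The potential was trained to match ωB97M-V/def2-TZVPD. The electronic energies were corrected by a small network trained on related steps at the potential's target DFT level. For this step the computation yields a barrier of 15.8 kcal/mol. On the product side stands an energy of reaction of 10.2 kcal/mol, between the minima at either end, the products lying together as one complex. A single conformer and arrangement of the partners was followed, and a lower one is not ruled out. The correction enters the electronic energy only, and the thermal terms are the potential's own.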